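Question: for the step `N[C:1](N[CH2:2][CH2:6][OH:8])=[O:7]>>[O:8]=[CH2:6].N[C@:1]1([OH:7])N[CH2:2]1`, how high is the barrier, and how does that number move when the level of theory is changed while the geometries are kept?

The answer begins with the structures as drawn. The reactant `N[C:1](=[O:7])N[CH2:2][CH2:6][OH:8]` is an open chain. C1 is a carbonyl carbon: it carries the double bond to O7, an amino group, and a second nitrogen that links it to the methylene carbon C2. C2 is bonded to a further methylene carbon, C6, and C6 carries the hydroxyl group made of O8 and H8. The products are `C=O` and `N[C@@:1]1([OH:7])[CH2:2]N1`, the latter a ring of three atoms built from C1, C2 and the nitrogen between them.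

From this the bond changes can be read off. C1-C2 forms and closes the small ring. C2-C6 breaks and sets the end of the chain free. O8-H8 breaks and O7-H8 forms, so the hydrogen passes from the hydroxyl oxygen to the carbonyl oxygen. C6-O8 rises to a double bond, and C1-O7 drops to a single bond. At the saddle point the reacting atoms C1, C2, C6, O8, H8 and O7 form a ring of six atoms.

Two bonds break, two form, and two change their order in the same step. How high is the climb, and where does the product side lie? The convention comes before any energy: barriers are counted from the minimum at the reactant end of the path; unless something else is named they are given in electronic energy, in the gas phase, at B3LYP-D3(BJ)/def2-SVP. For the climb the calculation gives an 87.1 kcal/mol barrier in electronic energy above the minimum at the reactant end of the path at B3LYP-D3(BJ)/def2-SVP in the gas phase. For the product side it gives a reaction energy of 64.5 kcal/mol in electronic energy between the minima at the two ends of the path at B3LYP-D3(BJ)/def2-SVP in the gas phase.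

What does the dispersion term contribute to this barrier? Here the calculation finds that at B3LYP-D3(BJ)/def2-SVP, in electronic energy, the D3(BJ) dispersion term lowers the barrier, counted from the minimum at the reactant end of the path, by 1.1 kcal/mol. The same functional with that term left out yields a reaction energy of 63.1 kcal/mol in electronic energy between the minima at the two ends of the path at B3LYP/def2-SVP//B3LYP-D3(BJ)/def2-SVP in the gas phase.

What do the two other functionals, each with the other basis set, give as single points? According to the calculation, going from B3LYP-D3(BJ)/def2-SVP to M06-2X/def2-TZVP//B3LYP-D3(BJ)/def2-SVP, in electronic energy in the gas phase, raises the barrier, counted from the minimum at the reactant end of the path, by 1.3 kcal/mol. The product side then comes out as a reaction energy of 60.0 kcal/mol in electronic energy between the minima at the two ends of the path at M06-2X/def2-TZVP//B3LYP-D3(BJ)/def2-SVP in the gas phase. For the remaining functional the calculation finds that going from B3LYP-D3(BJ)/def2-SVP to ωB97M-V/def2-TZVP//B3LYP-D3(BJ)/def2-SVP, in electronic energy in the gas phase, raises the barrier, counted from the minimum at the reactant end of the path, by 2.2 kcal/mol. Its product side comes out as a reaction energy of 60.4 kcal/mol in electronic energy between the minima at the two ends of the path at ωB97M-V/def2-TZVP//B3LYP-D3(BJ)/def2-SVP in the gas phase.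

The barriers themselves can now be set side by side: the calculations show that with the saddle point and the minima on both sides kept as optimised at B3LYP-D3(BJ)/def2-SVP, the barrier in electronic energy above the minimum at the reactant end of the path in the gas phase comes to 88.2 kcal/mol at B3LYP/def2-SVP, 88.5 kcal/mol at M06-2X/def2-TZVP, 89.4 kcal/mol at ωB97M-V/def2-TZVP and 87.1 kcal/mol at B3LYP-D3(BJ)/def2-SVP.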